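Start with what is bolted onto the reacting atoms. In the trifluoroacetyl member the nitrogen partner is drawn as `C/[N:4]=[N+:2](\C)[N-:8]C(=O)C(F)(F)F`: a chain of three nitrogens, N4, N2 and N8. N4 carries a methyl group and a double bond to N2. N2 carries the second methyl group and a formal plus charge. N8 carries a formal minus charge and the group that changes from member to member. The other partner is the same throughout, `FC[C:9]#[CH:3]`: a triple bond between C9 and C3, with the fluoromethyl group on C9 and a hydrogen on C3.

Joined up, the reaction is drawn `C/[N:4]=[N+:2](\C)[N-:8]C(=O)C(F)(F)F.FC[C:9]#[CH:3]>>C[N:4]1[N:2](C)[N:8](C(=O)C(F)(F)F)[CH:3]=[C:9]1CF`. Two bonds form, N4-C9 and N8-C3, and the reacting atoms form a ring of five atoms at the transition state. N4-N2 drops to a single bond, and the triple bond of the alkyne ends up as the ring double bond between C3 and C9. The product is `C[N:4]1[C:9](CF)=[CH:3][N:8](C(=O)C(F)(F)F)[N:2]1C`: the formal charges are gone, the three nitrogens sit in a row in the ring, and the group on N8 stands beside the ring carbon C3.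

What changes is the group on N8, and N8 is one of the two atoms taking a new bond. N8 also has N2 as its neighbour in the chain. In the trifluoroacetyl member, N8 is joined to a carbonyl carbon that also bears a trifluoromethyl group. In the cyclopropyl member, `C/[N:4]=[N+:2](\C)[N-:8]C1CC1`, it is joined to a carbon of a three-membered ring. The ethyl member, `CC[N-:8]/[N+:2](C)=[N:4]/C`, has a plain methylene carbon there. The methoxycarbonyl member, `C/[N:4]=[N+:2](\C)[N-:8]C(=O)OC`, goes back to a carbonyl carbon, this time with a methoxy group on it, and the acetyl member, `C/[N:4]=[N+:2](\C)[N-:8]C(C)=O`, has a carbonyl carbon with a methyl group on it. As drawn, that sorts the five into two groups: three with a carbonyl carbon on N8 and two with a saturated carbon on N8. The methyl groups on N4 and N2 and the whole alkyne stay the same in all five.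

From the structures alone, the forecaster pictured N8 as the atom doing the nucleophilic work on C3. The forecaster reasoned that the group would set the barrier through how much electron density it pulled from N8. It also reasoned that conjugation given up as N8 bonded to carbon would add to the cost. The forecaster thought that an ethyl group would leave N8 most nucleophilic and give the lowest barrier. The forecaster thought that the bent bonds of a cyclopropyl group would temper N8 slightly and put that member just above ethyl. The forecaster expected all three carbonyl groups to raise the barrier because they would pull charge from N8 toward their oxygen. Among those three the forecaster judged that the methoxycarbonyl group would pull weakest because its alkoxy oxygen would push density back. The acetyl group would pull harder, and the trifluoroacetyl group would drain N8 most and give the highest barrier.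

Now for the climb itself: what follows is electronic energy at ωB97M-V/def2-TZVP on geometries from B3LYP-D3(BJ)/def2-SVP in the gas phase wherever nothing else is named, with each barrier counted from the separated molecules. The blind forecast that the barriers would rise in the order the ethyl member, the cyclopropyl member, the methoxycarbonyl member, the acetyl member and the trifluoroacetyl member does not hold: in rising order of the barrier in electronic energy above the separated molecules at ωB97M-V/def2-TZVP//B3LYP-D3(BJ)/def2-SVP in the gas phase: the methoxycarbonyl member, 9.7 kcal/mol, and the acetyl member, 10.5 kcal/mol, and the trifluoroacetyl member, 10.6 kcal/mol, about the same; the cyclopropyl member, 14.0 kcal/mol; the ethyl member, 16.1 kcal/mol. From member to member the calculation gives a range of 6.4 kcal/mol between the lowest and the highest value of the barrier in electronic energy above the separated molecules at ωB97M-V/def2-TZVP//B3LYP-D3(BJ)/def2-SVP in the gas phase in the series.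

Now the reaction energies for closing the ring. In rising order of the reaction energy in electronic energy between the separate, relaxed molecules of the two sides at ωB97M-V/def2-TZVP//B3LYP-D3(BJ)/def2-SVP in the gas phase: the acetyl member, -67.2 kcal/mol; the methoxycarbonyl member, -65.0 kcal/mol; the trifluoroacetyl member, -62.8 kcal/mol; the cyclopropyl member, -58.9 kcal/mol; the ethyl member, -56.4 kcal/mol.

Does the reaction energy go along with the barrier here?

Among the five members, in every pair that differs in both, the lower barrier in electronic energy above the separated molecules at ωB97M-V/def2-TZVP//B3LYP-D3(BJ)/def2-SVP in the gas phase goes with the lower reaction energy between the separate, relaxed molecules of the two sides.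

The next question is how the atoms stand at the transition state. The bond orders are of Wiberg's kind, in the IAO basis, at B3LYP-D3(BJ)/def2-SVP. The transition state is early in all five members. The optimised structures have N4-C9 at 2.18 Å and N8-C3 at 2.10 Å at the transition state of the trifluoroacetyl member and N4-C9 at 2.18 Å and N8-C3 at 2.09 Å at the transition state of the cyclopropyl member. Next come N4-C9 at 2.21 Å and N8-C3 at 2.08 Å at the transition state of the ethyl member, N4-C9 at 2.21 Å and N8-C3 at 2.11 Å at the transition state of the methoxycarbonyl member and N4-C9 at 2.21 Å and N8-C3 at 2.12 Å at the transition state of the acetyl member.

How far has each new bond come in terms of bond order? N4-C9 has covered 30% of the way to its product bond order at the transition state of the trifluoroacetyl member, and N8-C3 has covered 32% of the way to its product bond order. At the transition state of the trifluoroacetyl member, N8-C3 and N4-C9 are about equally far along. In the calculation, N4-C9 has covered 30% of the way to its product bond order at the transition state of the cyclopropyl member, and N8-C3 has covered 36% of the way to its product bond order. Then N4-C9 has covered 29% of the way to its product bond order at the transition state of the ethyl member, and N8-C3 has covered 37% of the way to its product bond order. Next, N4-C9 has covered 28% of the way to its product bond order at the transition state of the methoxycarbonyl member, and N8-C3 has covered 33% of the way to its product bond order. Finally, N4-C9 has covered 27% of the way to its product bond order at the transition state of the acetyl member, and N8-C3 has covered 32% of the way to its product bond order.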